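`CO[C:7]1=[CH:8][C:2](=O)[C@@H:5]1Cl`

The reactant is a four-membered ring. C7 bears the methoxy group and stands in the ring double bond to C8, which carries one hydrogen; C2 is the carbonyl carbon; C5 carries the chlorine and one hydrogen and is joined to both C2 and C7. The step as drawn is `CO[C:7]1=[CH:8][C:2](=O)[C@@H:5]1Cl>>CO/[C:7]([CH:8]=[C:2]=O)=[CH:5]/Cl`. Reading the two sides against each other, C2-C5 breaks, C2-C8 rises to a double bond, C7-C5 rises to a double bond and C8-C7 drops to a single bond. The step drawn here, read from left to right, is an electrocyclic ring opening of a cyclobutenone to a vinylketene. In the drawn product the methoxy group still sits on C7 and the chlorine still sits on C5.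

How high is the barrier of this step, and which number deserves that name? What happens to it when the kind of energy changes, and what happens when the same geometries are taken to other levels? Where does the step end, measured from its start?

As a convention for what follows, the level is ωB97M-V/def2-TZVP//B3LYP-D3(BJ)/def2-SVP in the gas phase and the energies are given in electronic energy, unless something else is named; a barrier is counted from the reactant at its lowest located minimum. The calculation gives this saddle point a barrier in electronic energy above the reactant at its lowest located minimum at ωB97M-V/def2-TZVP//B3LYP-D3(BJ)/def2-SVP in the gas phase that comes to 32.8 kcal/mol. The next rung on the ladder of energies is a barrier in electronic energy with zero-point energy above the reactant at its lowest located minimum at ωB97M-V/def2-TZVP//B3LYP-D3(BJ)/def2-SVP in the gas phase that comes to 31.0 kcal/mol. One rung on stands a barrier in enthalpy above the reactant at its lowest located minimum at ωB97M-V/def2-TZVP//B3LYP-D3(BJ)/def2-SVP in the gas phase that comes to 31.1 kcal/mol.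

What enters a rate expression is the reversible work of carrying a mole of reactant up to the saddle point at fixed temperature and pressure. The first form of it for this step is a barrier in free energy (harmonic, 1 atm) above the reactant at its lowest located minimum at ωB97M-V/def2-TZVP//B3LYP-D3(BJ)/def2-SVP in the gas phase that comes to 30.9 kcal/mol. A further variant is a barrier in free energy (low modes after Grimme, 1 atm) above the reactant at its lowest located minimum at ωB97M-V/def2-TZVP//B3LYP-D3(BJ)/def2-SVP in the gas phase that comes to 30.9 kcal/mol. The standard state is the remaining choice to turn over. One variant gives the step a barrier in free energy (harmonic, 1 M) above the reactant at its lowest located minimum at ωB97M-V/def2-TZVP//B3LYP-D3(BJ)/def2-SVP in the gas phase that comes to 30.9 kcal/mol. The other gives it a barrier in free energy (low modes after Grimme, 1 M) above the reactant at its lowest located minimum at ωB97M-V/def2-TZVP//B3LYP-D3(BJ)/def2-SVP in the gas phase that comes to 30.9 kcal/mol. The same passage can also be followed on the level of the geometries: going from electronic energy to free energy (harmonic, 1 atm) at B3LYP-D3(BJ)/def2-SVP in the gas phase lowers the barrier, counted from the reactant at its lowest located minimum, by 1.8 kcal/mol.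

Now the kind of energy stays fixed and the level moves, on unchanged structures. On the geometries optimised at B3LYP-D3(BJ)/def2-SVP, the saddle point's and those of the minima on both sides, the barrier in electronic energy above the reactant at its lowest located minimum in the gas phase comes to 29.8 kcal/mol at B3LYP-D3(BJ)/def2-SVP, 28.4 kcal/mol at B3LYP-D3(BJ)/def2-TZVP, 33.1 kcal/mol at PBE0-D3(BJ)/def2-SVP and 32.8 kcal/mol at ωB97M-V/def2-TZVP. Two of these can also be put as shifts. Set against B3LYP-D3(BJ)/def2-SVP, B3LYP-D3(BJ)/def2-TZVP//B3LYP-D3(BJ)/def2-SVP lowers the barrier, counted from the reactant at its lowest located minimum, by 1.4 kcal/mol, both in electronic energy in the gas phase. Likewise, set against B3LYP-D3(BJ)/def2-SVP, PBE0-D3(BJ)/def2-SVP//B3LYP-D3(BJ)/def2-SVP raises the barrier, counted from the reactant at its lowest located minimum, by 3.3 kcal/mol, both in electronic energy in the gas phase.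

What remains is where the step leads, the vinylketene `CO/C(C=C=O)=C/Cl`. The step has a reaction energy in electronic energy between the minima at the two ends of the path at B3LYP-D3(BJ)/def2-SVP in the gas phase that comes to 4.3 kcal/mol. The same path has a reaction energy in electronic energy between the minima at the two ends of the path at ωB97M-V/def2-TZVP//B3LYP-D3(BJ)/def2-SVP in the gas phase that comes to 7.3 kcal/mol.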